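Let us start with what stands on the board: `C=C/C=C/[c:6]1o[cH:5][cH:8][cH:4]1.C=CC(=O)[CH:7]=[CH2:1]>>C=C/C=C/[C@:6]12O[C@H:5]([CH:8]=[CH:4]1)[C@@H:7](C(=O)C=C)[CH2:1]2`. We read the groups first. C6 is a carbon of the furan ring and carries the butadienyl arm, with the ring oxygen on one side of it and C4 on the other. C5, the carbon on the far side of that oxygen, carries a hydrogen. In the other partner C7 bears the carbonyl group, whose far side holds a second vinyl arm, and C1 is a bare methylene end.

As drawn, from left to right, this step is a Diels-Alder reaction. Two bonds form, C6-C1 and C5-C7. C6-C4, C8-C5 and C1-C7 each drop to a single bond, and C4-C8 rises to a double bond. The oxygen ends up as a bridge across the new six-membered carbon ring.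

How high should the climb be? The forecaster reasoned that two effects would push against each other. The ketone on C7 should activate the dienophile, while the furan should be a reluctant diene. The forecaster expected the butadienyl arm to add conjugation that the ring would have to sacrifice. For the far end of the path, the forecaster expected a downhill step. It reasoned that the lost ring stabilisation and the lost conjugation on one arm of the ketone would keep the gain in check. The forecaster judged that the new quaternary bridgehead at C6 would trim the gain further.

Now we fix our convention: unless something else is named, barriers are counted from the separated molecules and given in electronic energy, in the gas phase, at ωB97M-V/def2-TZVP//B3LYP-D3(BJ)/def2-SVP. The calculation gives a barrier of 18.8 kcal/mol at ωB97M-V/def2-TZVP//B3LYP-D3(BJ)/def2-SVP in the gas phase, in electronic energy, above the separated molecules. The blind forecast of 16.5 kcal/mol for the barrier in electronic energy above the separated molecules at ωB97M-V/def2-TZVP//B3LYP-D3(BJ)/def2-SVP in the gas phase came out 2.3 kcal/mol too low.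

From where do we count? The two partners also form a complex, and from that minimum the same saddle point carries a barrier of 24.1 kcal/mol at ωB97M-V/def2-TZVP//B3LYP-D3(BJ)/def2-SVP in the gas phase, in electronic energy, above the complex of the two partners.

Next we keep the geometries and change the level: with the saddle point and the minima on both sides kept as optimised at B3LYP-D3(BJ)/def2-SVP, the barrier in electronic energy above the separated molecules in the gas phase comes to 18.0 kcal/mol at B3LYP-D3(BJ)/def2-SVP, 17.6 kcal/mol at M06-2X/6-311+G(d,p), 16.8 kcal/mol at M06-2X/6-31G(d), 19.8 kcal/mol at M06-2X/def2-TZVP and 18.8 kcal/mol at ωB97M-V/def2-TZVP. Let us set each against the level of the geometries. From B3LYP-D3(BJ)/def2-SVP to M06-2X/6-31G(d)//B3LYP-D3(BJ)/def2-SVP the barrier, counted from the separated molecules, falls by 1.2 kcal/mol; both barriers are in electronic energy in the gas phase. From B3LYP-D3(BJ)/def2-SVP to M06-2X/6-311+G(d,p)//B3LYP-D3(BJ)/def2-SVP the barrier, counted from the separated molecules, moves by 0.4 kcal/mol: the two values count as about the same; both barriers are in electronic energy in the gas phase. From B3LYP-D3(BJ)/def2-SVP to M06-2X/def2-TZVP//B3LYP-D3(BJ)/def2-SVP the barrier, counted from the separated molecules, rises by 1.8 kcal/mol; both barriers are in electronic energy in the gas phase.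

Where does the step lead? The step has a -10.3 kcal/mol reaction energy at ωB97M-V/def2-TZVP//B3LYP-D3(BJ)/def2-SVP in the gas phase, in electronic energy, between the separate, relaxed molecules of the two sides. The blind forecast of -12.0 kcal/mol for the reaction energy in electronic energy between the separate, relaxed molecules of the two sides at ωB97M-V/def2-TZVP//B3LYP-D3(BJ)/def2-SVP in the gas phase came out 1.7 kcal/mol too low, which counts as a hit. The path has a -4.4 kcal/mol reaction energy at ωB97M-V/def2-TZVP//B3LYP-D3(BJ)/def2-SVP in the gas phase, in electronic energy, between the minima at the two ends of the path. The geometry's own level gives a 5.0 kcal/mol reaction energy at B3LYP-D3(BJ)/def2-SVP in the gas phase, in electronic energy, between the minima at the two ends of the path.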